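Across the reaction `N#CC[N+:5](=[CH2:4])[CH-:10][C:8]1=[C:1]([CH3:2])CCCC1>>N#CC[N:5]([CH3:4])/[CH:10]=[C:8]1/CCCC[C:1]1=[CH2:2]`, the bond H2-C4 forms and the bond H2-C2 breaks. H2 starts on the methyl carbon C2, which is attached to the ring carbon C1, and it ends on C4, the methylene carbon bonded to N5, which becomes a methyl group on the nitrogen of the product. As drawn, C1 and C8 belong to a six-membered carbocycle, and C8 carries C10. C10 bears the formal negative charge and is bonded to N5, which bears the formal positive charge and also a cyanomethyl group. The drawn bonding changes along the same stretch of atoms: C2-C1 rises to a double bond, C8-C10 rises to a double bond, C1-C8 drops to a single bond and N5-C4 drops to a single bond. The product carries no formal charges. The step drawn here, read from left to right, is a [1,6] shift of hydrogen from a methyl group, cis to the dipole on the far carbon of the vinyl group, to the methylene end of a vinyl azomethine ylide, giving an N-methyl-1-aminodiene. The atoms C2 and C4 are linked through the chain C1, C8, C10 and N5. How high is the saddle point of this transfer, how much energy separates the two minima, and how far do those numbers differ from one level to another? The saddle point and the minima on both sides were optimised at B3LYP-D3(BJ)/def2-SVP, and every other level taken up here is a single point on those geometries. Here the level is B3LYP-D3(BJ)/def2-SVP in the gas phase, energies are told in electronic energy and a barrier is measured from the reactant at its lowest located minimum, save where something else is named. The calculation assigns the transfer of H2 a barrier of 4.4 kcal/mol in electronic energy above the reactant at its lowest located minimum at B3LYP-D3(BJ)/def2-SVP in the gas phase. The whole step comes with a -25.5 kcal/mol reaction energy in electronic energy between the reactant and the product, each at its lowest located minimum at B3LYP-D3(BJ)/def2-SVP in the gas phase. The next two single points share a functional and differ in basis set. The first of the pair assigns the transfer a barrier of 4.8 kcal/mol in electronic energy above the reactant at its lowest located minimum at B3LYP/def2-SVP//B3LYP-D3(BJ)/def2-SVP in the gas phase. For the whole step it has a -24.4 kcal/mol reaction energy in electronic energy between the reactant and the product, each at its lowest located minimum at B3LYP/def2-SVP//B3LYP-D3(BJ)/def2-SVP in the gas phase. From B3LYP-D3(BJ)/def2-SVP to B3LYP/def2-SVP//B3LYP-D3(BJ)/def2-SVP the barrier, counted from the reactant at its lowest located minimum, moves by 0.4 kcal/mol: the two values count as about the same; both barriers are in electronic energy in the gas phase. The second of the pair has a barrier of 4.9 kcal/mol in electronic energy above the reactant at its lowest located minimum at B3LYP/6-31G(d)//B3LYP-D3(BJ)/def2-SVP in the gas phase. Its figure for the whole step is a -26.2 kcal/mol reaction energy in electronic energy between the reactant and the product, each at its lowest located minimum at B3LYP/6-31G(d)//B3LYP-D3(BJ)/def2-SVP in the gas phase. From B3LYP-D3(BJ)/def2-SVP to B3LYP/6-31G(d)//B3LYP-D3(BJ)/def2-SVP the barrier, counted from the reactant at its lowest located minimum, moves by 0.5 kcal/mol: the two values count as about the same; both barriers are in electronic energy in the gas phase. Another functional, on the basis set of the optimisation, brings a barrier of 2.9 kcal/mol in electronic energy above the reactant at its lowest located minimum at PBE0-D3(BJ)/def2-SVP//B3LYP-D3(BJ)/def2-SVP in the gas phase. The whole step there comes with a -25.2 kcal/mol reaction energy in electronic energy between the reactant and the product, each at its lowest located minimum at PBE0-D3(BJ)/def2-SVP//B3LYP-D3(BJ)/def2-SVP in the gas phase. From B3LYP-D3(BJ)/def2-SVP to PBE0-D3(BJ)/def2-SVP//B3LYP-D3(BJ)/def2-SVP the barrier, counted from the reactant at its lowest located minimum, falls by 1.5 kcal/mol; both barriers are in electronic energy in the gas phase. The remaining single point, with a different functional and a different basis set, has a barrier of 7.8 kcal/mol in electronic energy above the reactant at its lowest located minimum at M06-2X/def2-TZVP//B3LYP-D3(BJ)/def2-SVP in the gas phase. Its figure for the whole step is a -27.9 kcal/mol reaction energy in electronic energy between the reactant and the product, each at its lowest located minimum at M06-2X/def2-TZVP//B3LYP-D3(BJ)/def2-SVP in the gas phase. From B3LYP-D3(BJ)/def2-SVP to M06-2X/def2-TZVP//B3LYP-D3(BJ)/def2-SVP the barrier, counted from the reactant at its lowest located minimum, rises by 3.4 kcal/mol; both barriers are in electronic energy in the gas phase.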